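The bonds to make and break are named by the labels in `C[Si](C)(C)O[C:8](=[CH2:4])[CH2:6][O:7][C:9](C)=[S:5]>>C[Si](C)(C)O[C:8]([CH2:4][S:5][C:9](C)=[O:7])=[CH2:6]`: S5-C4 forms and O7-C6 breaks. As drawn, from left to right, this step is a [3,3] rearrangement of an O-allylic thiono compound to the S-allylic thiolo compound, drawn as one step. The starting molecule is a silyl enol ether that also carries a thiono ester. Its carbon C8 bears the trimethylsilyloxy group, a double bond to the methylene carbon C4 and a single bond to the methylene carbon C6. C6 is tied to O7, and O7 to C9, the thiocarbonyl carbon, which carries a methyl group and the sulfur S5. The product is again a silyl enol ether, now carrying a thiolo ester. In it C4 is the methylene carbon between C8 and S5, C6 is the terminal methylene carbon, and C9 is a carbonyl carbon with O7 as its oxygen and with its methyl group and S5 on it. Around C9, C9-O7 rises to a double bond and S5-C9 drops to a single bond. Around C8, C6-C8 rises to a double bond and C8-C4 drops to a single bond. The barriers told here are electronic energies, all at B3LYP-D3(BJ)/def2-SVP; nothing was optimised in a solvent model: the gas-phase geometries are kept, and the energy in such a model is computed on them as they are; as its zero a barrier has the reactant at its lowest located minimum. This step has a barrier of 30.3 kcal/mol in the gas phase and one of 28.9 kcal/mol in a conductor-like polarizable continuum model of acetonitrile, and the shift is -1.4 kcal/mol. Taking the 367 counted steps of the class together, a median shift of -1.6 kcal/mol is found, and a span of -2.5 kcal/mol to -0.5 kcal/mol for eight of ten; this step belongs to those counted and lies within that span. When a further step of the class is taken up, take 1.6 kcal/mol off the value in the gas phase, and the result estimates that step's barrier in the conductor-like model of acetonitrile; the margin on that is 1.1 kcal/mol, the span's greatest distance from the median; the margin is on the shift alone, not on how true the continuum model is; more than half of the median shift is margin here (1.1 kcal/mol of 1.6 kcal/mol): the direction carries to a further step, the size much less so. With this step's own numbers the rule reads 30.3 kcal/mol less 1.6 kcal/mol, or 28.7 kcal/mol; computed in the conductor-like model of acetonitrile, the barrier is 28.9 kcal/mol, so that 0.2 kcal/mol lies between the two, inside the margin; the barrier in the gas phase, left as it is, lies 1.4 kcal/mol from the value computed in the conductor-like model of acetonitrile.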